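Bonds to make and break, by atom label, straight off the drawing: `CC(C)O[C:8](=[O:10])[CH:9]=[C:4]=[O:7].C[C:3](CC(F)F)=[O:2]>>CC(C)O[C:8]1=[CH:9][C:4](=[O:7])[O:2][C@:3](C)(CC(F)F)[O:10]1`. The step drawn here, read from left to right, is a [4+2] cycloaddition of an alpha-oxoketene with a carbonyl compound to a 1,3-dioxin-4-one.

Two bonds have to be made: O10-C3 and C4-O2. No bond breaks outright; the other changes are changes of bond order. C8-C9 rises to a double bond. O10-C8 drops to a single bond, C9-C4 drops to a single bond, and C3-O2 drops to a single bond.

Now the partners. `CC(C)O[C:8](=[O:10])[CH:9]=[C:4]=[O:7]` is the ketene: C4 has a double bond to C9 and another to O7, and C9 carries one hydrogen and the ester carbon C8. C8 holds O10 as its carbonyl oxygen, and its other oxygen bears the isopropyl group. The chain that reacts here runs O10, C8, C9, C4: four atoms, and each end takes a new bond. `C[C:3](=[O:2])CC(F)F` is the ketone: C3 is its carbonyl carbon, double-bonded to O2, and it carries a methyl group and a difluoroethyl group, which is a methylene joined to a carbon with two fluorines and one hydrogen. C3 and O2 supply the other two atoms: O10 goes to C3, and C4 goes to O2.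

The new ring has six atoms: O10, C8, C9, C4, O2 and C3. C3 now bears both ring oxygens, the methyl group and the difluoroethyl group, and is drawn as a stereocentre. C8 keeps the isopropoxy group, and C4 keeps O7 as a carbonyl oxygen.

Barriers from the complex of the two partners, in electronic energy, in the gas phase, on geometries optimised at B3LYP-D3(BJ)/def2-SVP. Counted from the separated molecules this step's barrier at B3LYP-D3(BJ)/def2-SVP is negative, -0.9 kcal/mol: the two first bind to a complex 9.2 kcal/mol below them, and the saddle point still lies below where they started; so the barriers here count from that complex. The depth of the complex is no sharp number here: in a double-zeta basis close partners borrow each other's basis functions, and that lowers both the complex and the transition state by a few kcal/mol against the separated molecules. This step's barrier is 8.3 kcal/mol at B3LYP-D3(BJ)/def2-SVP and 11.9 kcal/mol at ωB97M-V/def2-TZVP: it moves by +3.6 kcal/mol. Of its class 248 steps are computed alike: for them that move has a median of +3.2 kcal/mol, and eight of ten lie between +2.1 kcal/mol and +3.8 kcal/mol: this step lies inside that span. In eight of ten or more of these steps the class's median, added to the barrier at B3LYP-D3(BJ)/def2-SVP, gave the barrier at ωB97M-V/def2-TZVP to within 1.1 kcal/mol: on a next step of the class computed alike allow for that much. For this step the sum is 11.5 kcal/mol and the barrier at ωB97M-V/def2-TZVP 11.9 kcal/mol: 0.4 kcal/mol apart, within the allowance; with nothing added the two barriers lie 3.6 kcal/mol apart; this step is itself among the 248 steps counted.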